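`Fc1c(F)c(F)c([C:2]#[CH:5])c(F)c1F.C[BH:9]C>>C[B:9](C)/[CH:5]=[CH:2]/c1c(F)c(F)c(F)c(F)c1F`

`COC(=O)c1ccc([C:2]#[CH:5])cc1.C[BH:9]C>>COC(=O)c1ccc(/[CH:2]=[CH:5]/[B:9](C)C)cc1`

The pair shown is made of two reactions of a single class: each time, from left to right as drawn, a hydroboration of an alkyne by a free monomeric borane, boron and hydrogen adding to one side over four centres.

In the pentafluorophenyl member and the 4-(methoxycarbonyl)phenyl member alike, the left-hand side holds two molecules: dimethylborane, with hydrogen H9 on boron B9, and a terminal alkyne, whose triple bond joins C2 to the end carbon C5. The right-hand side of each member holds one molecule, an alkenylborane. The dimethylboryl group stands on C5, and the former H9 stands on C2. As drawn, B9 and the aromatic ring lie on opposite sides of the double bond, and B9 and H9 lie on the same side. Two bonds form, C5-B9 and C2-H9, and one breaks, B9-H9. The bond between C5 and C2 is drawn triple on the left-hand side and double on the right-hand side. The one group changed from member to member is the aromatic ring on C2. In the pentafluorophenyl member, fluorine occupies all five free ring positions. In the 4-(methoxycarbonyl)phenyl member, a methyl ester group stands on the ring carbon opposite the one bonded to C2, and the other four free ring positions carry hydrogen. On both sides of each reaction, the ring is bonded directly to C2, an atom whose bonds change, and it stands next to that atom through one ring carbon. The ring's substituents stand further off.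

Lower means more negative or less positive, and a lower member is named only where the two differ by more than 1.0 kcal/mol; the structures of reactants and products were optimised once, at B3LYP-D3(BJ)/def2-SVP, and both levels use them; both reaction energies are defined alike: the difference between the separate, relaxed molecules of the two sides, with the left-hand side subtracted; the four reaction energies are electronic energies, computed for the gas phase.

At M06-2X/def2-TZVP, -51.1 kcal/mol is computed as the reaction energy of the pentafluorophenyl member, -49.9 kcal/mol as that of the 4-(methoxycarbonyl)phenyl member: the pentafluorophenyl member is lower in reaction energy by 1.2 kcal/mol.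

For the reaction energy at ωB97M-V/def2-TZVP the calculation returns -52.7 kcal/mol for the pentafluorophenyl member and -51.6 kcal/mol for the 4-(methoxycarbonyl)phenyl member; the two differ by 1.1 kcal/mol, with the pentafluorophenyl member the lower.

Subtracting the pentafluorophenyl member's reaction energy from the 4-(methoxycarbonyl)phenyl member's gives the energy of a formal exchange: the 4-(methoxycarbonyl)phenyl member's reaction forwards, the pentafluorophenyl member's backwards.

Putting ωB97M-V/def2-TZVP in place of M06-2X/def2-TZVP shifts the pentafluorophenyl member's reaction energy by -1.6 kcal/mol and the 4-(methoxycarbonyl)phenyl member's by -1.7 kcal/mol; the difference was +1.2 kcal/mol and becomes +1.1 kcal/mol: a change of 0.1 kcal/mol.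

Within the class (90 counted pairs from 68 reactions), by size, reaction energies shift by 1.8 kcal/mol in the median and differences change by 0.2 kcal/mol; eight in ten differences change by no more than 0.4 kcal/mol; a lower member can be named at M06-2X/def2-TZVP in 56 pairs: at ωB97M-V/def2-TZVP the same member is lower in 56, the other in none, and the call is too close in none; this pair was itself counted for the class.

For a pair of the class that was not counted, the difference at M06-2X/def2-TZVP is kept as the estimate at ωB97M-V/def2-TZVP, with 0.4 kcal/mol either way covering eight cases out of ten; the lower member stays the lower in 56 of 56 pairs that can be ranked; a difference changes by 0.2 kcal/mol in the median, a reaction energy on its own shifts by 1.8 kcal/mol: at least twice as much; whether either level is right in itself, these counts do not say.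

In this pair the difference changes by 0.1 kcal/mol, within the rule's 0.4 kcal/mol; and the pentafluorophenyl member keeps the lower reaction energy from M06-2X/def2-TZVP to ωB97M-V/def2-TZVP.

How often such an estimate holds was counted on some computed cases of the class; for further cases it may hold less often.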